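What sits on the reacting atoms in `C[C:2](Br)=[CH2:8].Clc1ccc([C:9](=[O:7])[O:4][OH:5])cc1>>C[C@:2]1(Br)[CH2:8][O:5]1.Clc1ccc([C:9]([OH:7])=[O:4])cc1`? The alkene carbon C2 carries a methyl group and a bromine, and C8 is a bare methylene end. In the other molecule, O5 bears H5 and is bound to O4. O4 sits on the carbonyl carbon C9, whose second oxygen is O7, and the ring on C9 carries a chlorine para to it. As drawn, from left to right, this step is an epoxidation of an alkene by a peracid (the Prilezhaev reaction). As drawn, C8-O5, C2-O5 and H5-O7 form, while O5-H5 and O5-O4 break.

What should such a step cost? The forecaster reasoned that the methyl group would make the alkene a better nucleophile toward the electrophilic oxygen, but that the bromine on C2 would make it a poorer one. The forecaster thought the chlorophenyl group would help slightly. It expected the barrier to stand above that of a simple alkyl-substituted alkene. The forecaster reasoned that a weak oxygen-oxygen bond and a carbon-carbon pi bond would give way to two strong carbon-oxygen bonds. The forecaster judged the step exothermic, and it thought the bromine on the ring carbon would weaken the product slightly.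

Before any number means anything, its terms have to be fixed. What follows is electronic energy at ωB97M-V/def2-TZVP on geometries from B3LYP-D3(BJ)/def2-SVP in the gas phase, with each barrier counted from the separated molecules, wherever nothing else is named. The saddle point then stands at a barrier of 25.1 kcal/mol above the separated molecules, in electronic energy at ωB97M-V/def2-TZVP//B3LYP-D3(BJ)/def2-SVP in the gas phase. The blind forecast of 18.0 kcal/mol for the barrier in electronic energy above the separated molecules at ωB97M-V/def2-TZVP//B3LYP-D3(BJ)/def2-SVP in the gas phase lies 7.1 kcal/mol under the calculated value.

But is bare electronic energy the quantity to quote? The next entry is a barrier of 24.8 kcal/mol above the separated molecules, in electronic energy with zero-point energy at ωB97M-V/def2-TZVP//B3LYP-D3(BJ)/def2-SVP in the gas phase. Enthalpy brings a barrier of 24.9 kcal/mol above the separated molecules, in enthalpy at ωB97M-V/def2-TZVP//B3LYP-D3(BJ)/def2-SVP in the gas phase. Free energy brings a barrier of 35.8 kcal/mol above the separated molecules, in free energy (harmonic, 1 atm) at ωB97M-V/def2-TZVP//B3LYP-D3(BJ)/def2-SVP in the gas phase. And what of the low modes? Their separate treatment yields a barrier of 37.7 kcal/mol above the separated molecules, in free energy (low modes after Grimme, 1 atm) at ωB97M-V/def2-TZVP//B3LYP-D3(BJ)/def2-SVP in the gas phase.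

A sceptic must also ask which reference state stands behind a free energy. For dissolved molecules, the standard state of a free energy is a fixed molar concentration of each species in place of a fixed pressure. On that reference the calculation has a barrier of 33.9 kcal/mol above the separated molecules, in free energy (harmonic, 1 M) at ωB97M-V/def2-TZVP//B3LYP-D3(BJ)/def2-SVP in the gas phase. The low-mode treatment there yields a barrier of 35.8 kcal/mol above the separated molecules, in free energy (low modes after Grimme, 1 M) at ωB97M-V/def2-TZVP//B3LYP-D3(BJ)/def2-SVP in the gas phase.

What, then, does the choice of method do to the electronic barrier? On the geometries optimised at B3LYP-D3(BJ)/def2-SVP, the saddle point's and those of the minima on both sides, the barrier in electronic energy above the separated molecules in the gas phase comes to 13.9 kcal/mol at B3LYP-D3(BJ)/def2-SVP, 16.6 kcal/mol at B3LYP/6-31G(d), 17.3 kcal/mol at PBE0-D3(BJ)/def2-SVP and 25.1 kcal/mol at ωB97M-V/def2-TZVP. Taken one at a time, in electronic energy in the gas phase, the change from B3LYP-D3(BJ)/def2-SVP to B3LYP/6-31G(d)//B3LYP-D3(BJ)/def2-SVP raises the barrier, counted from the separated molecules, by 2.7 kcal/mol. Likewise, in electronic energy in the gas phase, the change from B3LYP-D3(BJ)/def2-SVP to PBE0-D3(BJ)/def2-SVP//B3LYP-D3(BJ)/def2-SVP raises the barrier, counted from the separated molecules, by 3.4 kcal/mol.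

Where does the step lead? The path has a reaction energy of -57.5 kcal/mol between the minima at the two ends of the path, in electronic energy at ωB97M-V/def2-TZVP//B3LYP-D3(BJ)/def2-SVP in the gas phase. The geometry's own level has a reaction energy of -58.6 kcal/mol between the minima at the two ends of the path, in electronic energy at B3LYP-D3(BJ)/def2-SVP in the gas phase. The calculation also yields a reaction energy of -50.9 kcal/mol between the separate, relaxed molecules of the two sides, in electronic energy at ωB97M-V/def2-TZVP//B3LYP-D3(BJ)/def2-SVP in the gas phase. The blind forecast of -46.0 kcal/mol for the reaction energy in electronic energy between the separate, relaxed molecules of the two sides at ωB97M-V/def2-TZVP//B3LYP-D3(BJ)/def2-SVP in the gas phase lies 4.9 kcal/mol over the calculated value.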